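What happens to the bonds when these two molecules react, and how high is the climb?

Start with the bonds that have to be made and broken. Two bonds have to be made in `O=C[C:9]#[N+:8][S-:5].CC(C)(C)C(=O)[CH:4]=[CH2:1]>>CC(C)(C)C(=O)[C@@H:4]1[C:9](C=O)=[N:8][S:5][CH2:1]1`: C9-C4 and S5-C1. Nothing drawn here breaks outright. Two existing bonds each give up one bond instead: C9-N8, a triple bond on the left, drops to a double bond, and C4-C1 drops to a single bond.

The step drawn here, read from left to right, is a 1,3-dipolar cycloaddition of a nitrile sulfide to an alkene.

Take the partners one at a time. In `O=C[C:9]#[N+:8][S-:5]` the atoms C9, N8 and S5 form a chain, with a formal plus on N8 and a formal minus on S5. C9 also bears an aldehyde group. In `CC(C)(C)C(=O)[CH:4]=[CH2:1]` the two carbons of the alkene are C4 and C1. C1 is the bare methylene end, and C4 carries a carbonyl group with a tert-butyl group on it.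

Now read the new bonds against these atoms. The carbon end of the chain, C9, joins C4, the alkene carbon with the carbonyl group. The sulfur end of the chain, S5, joins the methylene end, C1. The drawn product, `CC(C)(C)C(=O)[C@H:4]1[CH2:1][S:5][N:8]=[C:9]1C=O`, holds a five-membered ring. Walk round it and you meet C4, C9, N8, S5, C1 and then C4 again. The formal charges of the chain are gone in this drawing, the aldehyde group stays on C9 and the carbonyl group stays on C4.

Here are two conventions for the walk along the path. Energies are given in electronic energy at B3LYP-D3(BJ)/def2-SVP in the gas phase, unless something else is named, and a barrier is counted from the complex of the two partners. The bond orders are of Wiberg's kind, in the IAO basis.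

Two questions are open, and the path answers each in turn.

Where does the transition state lie? The transition state lies at 39% of the stretch of the path in which the bonds change. Judged by how far the bond changes have come, the transition state is early. Stay at that place and look at C9-C4 and S5-C1: at 39% of the stretch of the path in which the bonds change the electronic energy at B3LYP-D3(BJ)/def2-SVP in the gas phase is 7.9 kcal/mol above the complex of the two partners, with C9-C4 at 2.26 Å (bond order 0.26), S5-C1 at 2.66 Å (0.30). The step has a barrier in electronic energy above the complex of the two partners at B3LYP-D3(BJ)/def2-SVP in the gas phase that comes to 7.9 kcal/mol. Beside it the calculation places a barrier in electronic energy above the complex of the two partners at ωB97M-V/def2-TZVP//B3LYP-D3(BJ)/def2-SVP in the gas phase that comes to 10.0 kcal/mol.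

Do C9-C4 and S5-C1 change together or one after the other? Along the path the bonds change in one stage, and S5-C1 and C9-C4 are about equally far along at the transition state. C9-C4 is half changed at 55% of the stretch of the path in which the bonds change, and S5-C1 is half changed at 55% of that stretch.

Now take C9-C4 and S5-C1 again: at 99% of the stretch of the path in which the bonds change the electronic energy at B3LYP-D3(BJ)/def2-SVP in the gas phase is 25.5 kcal/mol below the complex of the two partners, with C9-C4 at 1.58 Å (bond order 0.93), S5-C1 at 2.08 Å (0.88). At 99% of that stretch the path is not yet at its end: the energy there lies 7.7 kcal/mol above the minimum at the product end of the path. For the step as drawn, the calculation gives a reaction energy in electronic energy between the minima at the two ends of the path at B3LYP-D3(BJ)/def2-SVP in the gas phase that comes to -33.2 kcal/mol. On the same geometries the more reliable ωB97M-V/def2-TZVP gives this step a reaction energy of -44.3 kcal/mol.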